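`CC/[CH:4]=[N+:6](/C)[CH2-:2].C[C:3](CO)=[CH2:7]`

C4 carries an ethyl group and one hydrogen. N6 carries a methyl group and is bonded to both C4 and C2. C2 is a bare methylene end with the formal negative charge, and N6 bears the formal positive one. On the alkene, C3 carries a methyl group and a hydroxymethyl group, and C7 is a bare methylene end. I write the step down: `CC/[CH:4]=[N+:6](/C)[CH2-:2].C[C:3](CO)=[CH2:7]>>CC[C@@H:4]1[N:6](C)[CH2:2][C@:3](C)(CO)[CH2:7]1`. C4-C7 and C2-C3 are the new bonds. C4-N6 and C7-C3 each drop to a single bond. The product ring has five atoms: C4, N6, C2, C3 and C7. As drawn, from left to right, this step is a 1,3-dipolar cycloaddition of an azomethine ylide to an alkene.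

Now, what should the structures promise? The forecaster reasoned that a dipole with only alkyl groups should be very reactive. It thought the plain alkene would bring no activation of its own. The forecaster expected the quaternary centre forming at C3 to add to the barrier. The forecaster reasoned that a zwitterionic dipole and a pi bond would end as two sigma bonds in a neutral saturated ring. It expected a downhill step, and it thought the substitution around C3 would eat some of the gain.

I need numbers now. One convention first: unless the sentence names something else, read every energy as electronic energy at ωB97M-V/def2-TZVP on geometries from B3LYP-D3(BJ)/def2-SVP in the gas phase and every barrier as measured from the separated molecules. The calculation gives a barrier of 2.9 kcal/mol in electronic energy above the separated molecules at ωB97M-V/def2-TZVP//B3LYP-D3(BJ)/def2-SVP in the gas phase. The blind forecast of 9.0 kcal/mol for the barrier in electronic energy above the separated molecules at ωB97M-V/def2-TZVP//B3LYP-D3(BJ)/def2-SVP in the gas phase proved 6.1 kcal/mol too high.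

I move on to the kind of energy. Zero-point energy comes next, and I write down a barrier of 5.3 kcal/mol in electronic energy with zero-point energy above the separated molecules at ωB97M-V/def2-TZVP//B3LYP-D3(BJ)/def2-SVP in the gas phase. The enthalpy of activation is the heat that must go in, at constant pressure, to bring the molecules to the saddle point. For this step I find a barrier of 4.4 kcal/mol in enthalpy above the separated molecules at ωB97M-V/def2-TZVP//B3LYP-D3(BJ)/def2-SVP in the gas phase. With harmonic free energy I reach a barrier of 19.1 kcal/mol in free energy (harmonic, 1 atm) above the separated molecules at ωB97M-V/def2-TZVP//B3LYP-D3(BJ)/def2-SVP in the gas phase. Treating the low modes after Grimme, I arrive at a barrier of 19.2 kcal/mol in free energy (low modes after Grimme, 1 atm) above the separated molecules at ωB97M-V/def2-TZVP//B3LYP-D3(BJ)/def2-SVP in the gas phase. The standard state is my last switch, and there I land on a barrier of 17.3 kcal/mol in free energy (low modes after Grimme, 1 M) above the separated molecules at ωB97M-V/def2-TZVP//B3LYP-D3(BJ)/def2-SVP in the gas phase.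

Now the zero of the count. The two partners also form a complex, and that gives me a second place to start. From it I get a barrier of 6.8 kcal/mol in electronic energy above the complex of the two partners at ωB97M-V/def2-TZVP//B3LYP-D3(BJ)/def2-SVP in the gas phase. The same saddle point also carries a barrier of 9.4 kcal/mol in free energy (low modes after Grimme, 1 atm) above the complex of the two partners at ωB97M-V/def2-TZVP//B3LYP-D3(BJ)/def2-SVP in the gas phase. Counted from the complex of the two partners the barrier in electronic energy at B3LYP-D3(BJ)/def2-SVP in the gas phase is 6.4 kcal/mol higher than counted from the separated molecules. Keep basis-set superposition in mind: with a double-zeta basis, partners that sit close use each other's basis functions, so the complex and the saddle point both come out a few kcal/mol too low relative to the separated molecules.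

Where does the step lead? The step ends with a -73.2 kcal/mol reaction energy in electronic energy between the separate, relaxed molecules of the two sides at ωB97M-V/def2-TZVP//B3LYP-D3(BJ)/def2-SVP in the gas phase. The blind forecast of -54.0 kcal/mol for the reaction energy in electronic energy between the separate, relaxed molecules of the two sides at ωB97M-V/def2-TZVP//B3LYP-D3(BJ)/def2-SVP in the gas phase proved 19.2 kcal/mol too high. The path shows a -63.4 kcal/mol reaction energy in electronic energy between the minima at the two ends of the path at ωB97M-V/def2-TZVP//B3LYP-D3(BJ)/def2-SVP in the gas phase.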